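I start with what is drawn. The diene of the bromo member is `C=CC(=C)Br`, that of the methyl member is `C=CC(=C)C`. Both meet the same nitroso partner, `CN=O`. The whole step of the bromo member is `Br[C:8]([CH:2]=[CH2:4])=[CH2:9].C[N:6]=[O:5]>>C[N:6]1[CH2:4][CH:2]=[C:8](Br)[CH2:9][O:5]1`. C4-N6 forms. C9-O5 forms. A ring of six atoms results in each product. The one thing that changes is the group on C8. C8 itself takes no new bond. It is joined to C9, the carbon that bonds to O5. The group therefore sits next to a reacting end, and on the far side from C4.

What would that do? The forecaster reasoned that the nitroso partner pulls electrons from the diene, so that a diene richer in electrons should react with the lower barrier. The forecaster thought that a methyl group on C8 would donate weakly. It reasoned that bromine would pull inductively, and that its lone pairs would give back too weakly to make up for that. The forecaster expected the size of bromine beside C9 to add a small repulsion as well. It expected the methyl member to have the lower barrier, with the gap coming mostly from the electronic effect.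

I need an energy convention now: unless something else is named, an energy here is an electronic energy at ωB97M-V/def2-TZVP on geometries from B3LYP-D3(BJ)/def2-SVP in the gas phase, and a barrier is counted from the separated molecules. On the question of which member, the blind forecast that the methyl member would have the lower barrier does not hold: the barrier in electronic energy above the separated molecules at ωB97M-V/def2-TZVP//B3LYP-D3(BJ)/def2-SVP in the gas phase for the bromo member, 13.3 kcal/mol, is lower than that for the methyl member, 14.8 kcal/mol. The blind forecast of 2.0 kcal/mol for the gap by which the methyl member would lie below the other, both barriers taken in electronic energy above the separated molecules at ωB97M-V/def2-TZVP//B3LYP-D3(BJ)/def2-SVP in the gas phase, came out 3.5 kcal/mol too large. From one member to the other, the barrier in electronic energy above the separated molecules at ωB97M-V/def2-TZVP//B3LYP-D3(BJ)/def2-SVP in the gas phase of the bromo member lies 1.5 kcal/mol below that of the methyl member.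

Now I look at each transition state. Both are endo, and in both the reacting atoms form a ring of six atoms. A word on terms: by bond order is meant the Wiberg bond order in the IAO basis, by charge the IAO charge, at B3LYP-D3(BJ)/def2-SVP. The group stands beside C9. I ask about C9-O5 and set it against C4-N6. In the calculation, at the transition state of the bromo member, C9-O5 is less advanced than C4-N6. For the other diene, at the transition state of the methyl member, C9-O5 is less advanced than C4-N6. As for the place on the path, the transition state is early in both members. I go through the remaining descriptors of the saddle points: the two members are about the same in the mean share of their change in bond order that the two forming bonds have made, the charge on C4, the charge on C9, the charge on N6, the charge on O5 and the synchronicity, all at the transition state.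

Where does the step end? The optimised products answer that: the reaction energy in electronic energy between the separate, relaxed molecules of the two sides at ωB97M-V/def2-TZVP//B3LYP-D3(BJ)/def2-SVP in the gas phase for the methyl member, -35.8 kcal/mol, and that for the bromo member, -36.3 kcal/mol, are about the same.

One check remains, the barriers at the level of the geometries themselves. There, the barrier in electronic energy above the separated molecules at B3LYP-D3(BJ)/def2-SVP in the gas phase for the methyl member, 5.4 kcal/mol, is higher than that for the bromo member, 4.1 kcal/mol.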